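`C[C@:2]([N+](=O)[O-])([CH2:7][CH:9]=[CH2:6])[CH:8]=[CH2:3]`

C2 of the reactant `C[C@:2]([N+](=O)[O-])([CH2:7][CH:9]=[CH2:6])[CH:8]=[CH2:3]` is a saturated carbon that carries four different groups: a methyl group, a nitro group, a vinyl group made up of C8 and its terminal carbon C3, and an allyl group attached through the methylene carbon C7. The allyl group runs on from C7 to C9 and ends in the terminal methylene carbon C6. C2 is therefore a stereocentre, as the drawing specifies. Read along the carbon skeleton, the reacting atoms are C3, C8, C2, C7, C9 and C6, an open chain with a double bond at each end and the saturated carbons C2 and C7 between them. The methyl and nitro groups both branch from this chain at C2; the other five chain atoms carry hydrogen alone. At the transition state these six atoms form a ring. The two chain ends are joined as C6-C3 forms, a new carbon-carbon single bond, and in the same step C7-C2 breaks. C8-C3 drops to a single bond and C6-C9 drops to a single bond, while C2-C8 rises to a double bond and C9-C7 rises to a double bond. The product `C/[C:2]([N+](=O)[O-])=[CH:8]\[CH2:3][CH2:6][CH:9]=[CH2:7]` is an isomer of the reactant and again an open chain, now running C7, C9, C6, C3, C8, C2. The methyl and nitro groups stay on C2, which is now an alkene carbon and no longer a stereocentre. C3 and C6 are neighbouring methylene carbons in the middle of the chain, and C7 has become the terminal methylene carbon of a vinyl group whose inner carbon is C9. For this reaction's class there is a card, counted over 32 reactions that we computed ourselves; as drawn, each is a Cope rearrangement, and each has a path that joins its two ends; all of them are computed here along the path that passes through a boat-shaped saddle point and forms the new stereogenic double bond in the (E) form, start from a 3,3-disubstituted 1,5-diene, and vary in the second group on the saturated carbon that bears a methyl group. The level is ωB97M-V/def2-TZVP//B3LYP-D3(BJ)/def2-SVP in the gas phase, the energies are electronic, and a barrier counts from the minimum at the reactant end of the path. From 40.9 kcal/mol to 47.0 kcal/mol run the middle eight tenths of the card's barriers; the median of all is 44.5 kcal/mol. The card's test on itself: each member is left out in turn and given the median of the others; the mean absolute error is 1.8 kcal/mol, and 56% of the estimates lie within two kcal/mol. The card's estimate for this reaction, made without it, comes to 44.5 kcal/mol. Its calculated barrier is 45.1 kcal/mol. This barrier lies inside the span in which eight of ten of the card's barriers lie. At 0.6 kcal/mol too low, the estimate's miss is smaller than the card's mean error of 1.8 kcal/mol. At the saddle point, for C6-C3 the card's middle eight tenths run from 2.28 Å to 2.41 Å, the card's estimate is 2.36 Å, the calculated length 2.32 Å; for C7-C2 the card's middle eight tenths run from 2.28 Å to 2.34 Å, the card's estimate is 2.30 Å, the calculated length 2.30 Å. As judged by how far its bonds have changed, the saddle point is central.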